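Question: in `CO[C:3]([CH:1]=[CH2:8])=[CH2:6].C[N:4]=[O:2]>>CO[C:3]1=[CH:1][CH2:8][N:4](C)[O:2][CH2:6]1`, which bonds have to be made and broken between the labelled atoms?

The step drawn here, read from left to right, is a hetero-Diels-Alder reaction of a diene with a heterodienophile.

C8-N4 and C6-O2 have to be made as new single bonds. The diene `[CH2:8]=[CH:1][C:3](=[CH2:6])OC` is the four-carbon chain C8, C1, C3, C6, with double bonds C8-C1 and C3-C6; C8 and C6 are its methylene ends, C1 bears one hydrogen and C3 a methoxy group. The heterodienophile `C[N:4]=[O:2]` is nitrosomethane, with a double bond N4-O2 and a methyl group on N4. C8-C1, C3-C6 and N4-O2 each drop to a single bond, and C1-C3 rises to a double bond. The product `CO[C:3]1=[CH:1][CH2:8][N:4](C)[O:2][CH2:6]1` carries a new six-membered ring: N4 now bears C8, O2 and the methyl group, and O2 bears N4 and C6.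

The two barriers are taken from the separated molecules; one level serves throughout, B3LYP-D3(BJ)/def2-SVP in the gas phase, for geometries and harmonic frequencies too; in this class two molecules meet at the saddle point. At absolute zero the vibrations still hold energy, the zero-point energy; its change up to the saddle point corrects the electronic barrier. A correction of +2.2 kcal/mol leads from this step's barrier of 5.7 kcal/mol in electronic energy to 7.9 kcal/mol with zero-point energy. 630 steps of the class are counted: their median correction is +2.0 kcal/mol, and four of five run from +1.4 kcal/mol to +2.5 kcal/mol; this step's correction lies inside that range. For a further step of the class: its electronic barrier plus 2.0 kcal/mol, margin 0.6 kcal/mol: enough in at least four of five counted steps. Tried on this step: 5.7 kcal/mol and 2.0 kcal/mol add up to 7.7 kcal/mol; the calculation gives 7.9 kcal/mol: 0.2 kcal/mol off, inside the margin. On the same geometries the more reliable ωB97M-V/def2-TZVP gives this step an electronic barrier of 15.1 kcal/mol.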